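`C[C:5](C)=[N:2]N[C:6](=O)[OH:4]`

Four atoms, C5, N2, C6 and O4, form the ring of reacting atoms at the saddle point of this step: `C[C:5](C)=[N:2]N[C:6](=O)[OH:4]>>C[C:5](C)([N:2]1N[C:6]1=O)[OH:4]`. In this step, as in every member of its class, a carbon-nitrogen bond forms, a carbon-oxygen bond forms, a carbon-oxygen bond breaks and a carbon-nitrogen double bond becomes a single bond; the members are steps that start from one molecule, all from a public data set and recomputed here. Membership goes by the changing bonds and by which of them share an atom, not by what else the molecule bears; the largest member has 9 non-hydrogen atoms. The reactant is an open chain. C5 carries two methyl groups and is double-bonded to N2. N2 has a single bond to a second nitrogen, which bears one hydrogen and is joined to C6. C6 is the carbon of a carbamic acid group: it carries a carbonyl oxygen and the hydroxyl oxygen O4. As drawn, the second nitrogen alone separates N2 from C6, and three atoms separate C5 from O4. In this step C6-N2 forms and C5-O4 forms. C6-O4 breaks, and C5-N2 drops to a single bond. The product holds a new three-membered ring of N2, the second nitrogen and C6. C6 now bears the carbonyl oxygen and the two ring nitrogens; N2 bears C5 and its two ring neighbours; C5 bears two methyl groups, N2 and the hydroxyl oxygen O4. The two barriers told here count from the minimum at the reactant end of the path; in this class one molecule passes through the saddle point; all at B3LYP-D3(BJ)/def2-SVP in the gas phase, the geometries and harmonic frequencies too. Vibrations keep half a quantum each even at absolute zero: the zero-point energy; its change on the way to the saddle point goes into the barrier. This step's barrier goes from 76.3 kcal/mol in electronic energy to 74.3 kcal/mol with zero-point energy: by -2.0 kcal/mol. In the 64 steps counted for this class the median correction is -2.2 kcal/mol, four in five from -3.2 kcal/mol to -1.3 kcal/mol; this step's correction lies inside that range. Taking 2.2 kcal/mol off the electronic barrier of each of these steps gave the one with zero-point energy to within 1.0 kcal/mol in at least four cases in five: the margin to keep. Tried on this step: 76.3 kcal/mol with 2.2 kcal/mol taken off comes to 74.1 kcal/mol; the calculation gives 74.3 kcal/mol: 0.2 kcal/mol off, inside the margin.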